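Question: for the shift of a methyl group from nitrogen to oxygen in `CC(=O)N(C)C=O`, what did a forecast made from the structures alone say about the transition state and the barrier, and what does the calculation give?

The forecaster could see the two drawn structures, the reactant `C[C:9](=[O:8])[N:6](C=O)[CH3:3]` and the product `C/[C:9]([O:8][CH3:3])=[N:6]\C=O`, together with the list of bonds that change. It could see no length, no bond order, no charge and no energy. The drawing itself says this much. The methyl carbon C3 sits on N6 in the reactant and on O8 in the product. C3-N6 breaks and C3-O8 forms. N6-C9 rises to a double bond, and C9-O8 drops to a single bond. The reacting atoms C3, N6, C9 and O8 make a ring of four atoms at the saddle point.

The forecaster reasoned that a saturated carbon would have to be held partly by both N6 and O8 at once inside that small ring. It argued that a methyl group would bring neither a lone pair nor a pi system to support such a bridged arrangement, and it pictured the three hydrogens splayed around an almost flat carbon. The forecaster concluded that the shift should be among the costliest kinds of unimolecular step for a neutral closed-shell molecule. The forecaster thought that the formyl group on N6 and the methyl group on C9 would change this only slightly. For the geometry, the forecaster expected both partial bonds to C3 to be long and close to each other in length. It expected the nitrogen side to be the slightly longer one, since it held that a bond from carbon to nitrogen should be longer by nature than one to oxygen. With C3 bound almost evenly to both ends, the forecaster judged that the transition state should be central.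

Now the calculation, geometry before energy. In the reactant the calculation gives C3-N6 measuring 1.46 Å in the reactant as the data set optimised it, and in the product C3-O8 measuring 1.43 Å in the product as the data set optimised it. At the saddle point the calculation gives 2.03 Å for C3-O8 and 2.13 Å for C3-N6 at the transition state. For what comes next, charges are IAO charges and bond orders are Wiberg bond orders in the IAO basis, at B3LYP-D3(BJ)/def2-SVP on the data set's geometries. The methyl carbon is held there by C3-O8 with a bond order of 0.40 at the transition state and C3-N6 with a bond order of 0.42. On how far each has come: C3-O8 has made 43% of its change in bond order, and C3-N6 has made 58% of its change in bond order. In the mean, the two forming and breaking bonds have made 50% of their change in bond order on average. The calculation also gives a synchronicity of 0.85 at the transition state.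

For the energies, what follows is electronic energy with zero-point energy at ωB97X-D3/def2-TZVP in the gas phase wherever nothing else is named, with each barrier counted from the reactant as the data set optimised it. The energies at ωB97X-D3/def2-TZVP are those of the data set of Grambow, Pattanaik and Green; the set checked that the motion of the imaginary mode fits the bonds that change and reports no path followed down from the saddle point; bond orders, charges and any energy named at B3LYP-D3(BJ)/def2-SVP are ours, on the data set's geometries. The calculation gives a barrier of 73.8 kcal/mol in electronic energy with zero-point energy at ωB97X-D3/def2-TZVP in the gas phase (above the reactant as the data set optimised it). Between the two sides it gives a reaction energy of 20.5 kcal/mol in electronic energy with zero-point energy at ωB97X-D3/def2-TZVP in the gas phase (between the two sides as the data set optimised them). For the way back it gives a reverse barrier of 53.3 kcal/mol in electronic energy with zero-point energy at ωB97X-D3/def2-TZVP in the gas phase (above the product as the data set optimised it).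

The verdicts come item by item. On the forming bond: the blind forecast of 1.98 Å for C3-O8 at the transition state came out 0.05 Å too short, which counts as a hit. On the breaking bond: the forecast of 2.05 Å for C3-N6 came out 0.08 Å too short, which counts as a hit. On the position of the saddle point: the blind forecast that the transition state would be central holds: the saddle point is central. On the height of the barrier: the blind forecast of 57.0 kcal/mol for the barrier in electronic energy with zero-point energy at ωB97X-D3/def2-TZVP in the gas phase (above the reactant as the data set optimised it) came out 16.8 kcal/mol too low.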